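Which groups sit on or next to the reacting atoms can be read from the step as drawn: `C[C:5](/[CH:9]=[N:1]/c1ccc(C(F)(F)F)cc1)=[N+:3]=[N-:8]>>C[c:5]1[cH:9][n:1](-c2ccc(C(F)(F)F)cc2)[n:8][n:3]1`.

The step drawn here, read from left to right, is a ring closure of an alpha-diazoimine to a 1,2,3-triazole.

What stands on the left? The reactant is one molecule, and its reacting atoms form an open chain of five: N8, N3, C5, C9, N1. At one end is the diazo unit, whose terminal N8 has a formal negative charge while N3 has a formal positive charge.

Which groups do the chain atoms carry? C5 bears a methyl group. C9 is the one chain atom with a hydrogen. N1, the imine nitrogen at the other end, bears a benzene ring, and that ring has a trifluoromethyl group para to N1. N8 bears no group at all.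

What stands on the right? The product is again one molecule, a five-membered ring of two carbons and three nitrogens. No atom in it has a formal charge.

Which bond is new? N1-N8 forms, and this new bond closes the ring by joining the two ends of the chain. It links a nitrogen bearing a benzene ring to a nitrogen bearing no group.

Which bonds are gone? As drawn, no pair of bonded atoms comes apart. The changes among the remaining chain atoms are changes of bond type. N1-C9 drops to a single bond. C9-C5 rises to a double bond, and C5-N3 drops to a single bond.

In this class one molecule becomes another; each reaction energy is the difference between the minima at the two ends of the path: what the product side has, less what the reactant side has; the geometries, the harmonic frequencies and the energies all come from one level, B3LYP-D3(BJ)/def2-SVP in the gas phase.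

A correction of +2.0 kcal/mol leads from this step's reaction energy of -19.8 kcal/mol in electronic energy to -17.8 kcal/mol with zero-point energy.

The correction is a change in zero-point energy, the energy that every vibration keeps even at absolute zero: no molecule is gained or lost here, so the correction reflects stiffer or softer vibrations, not more or fewer of them.

Over 550 computed steps of every class in which one molecule becomes another (up to 23 non-hydrogen atoms), +0.3 kcal/mol is the median correction, and from -1.0 kcal/mol to +2.1 kcal/mol lie four in five; without a class to go by, the estimate is the electronic reaction energy itself, give or take 1.8 kcal/mol.

In this class by itself 38 steps are counted: a median correction of +2.0 kcal/mol, with four in five from +2.0 kcal/mol to +2.2 kcal/mol; this step's own correction lies at the lower end of that range.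

The finer rule puts the reaction energy with zero-point energy of a further step of the class at its electronic reaction energy plus 2.0 kcal/mol, margin 0.2 kcal/mol, as far as that range reaches from the median; a margin here is on the correction alone, not on the reaction energy's own accuracy.

On this step the coarser rule adds nothing: -19.8 kcal/mol against -17.8 kcal/mol computed, 2.0 kcal/mol apart, outside the coarser rule's margin of 1.8 kcal/mol.

The class's rule on this step: -19.8 kcal/mol plus 2.0 kcal/mol gives -17.8 kcal/mol, which is the computed value to the tenth; the nearer estimate is the class's.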